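`C[CH2:5][OH:6].C/[N:4]=[CH:1]/c1cccnc1`

Take H5-C1, H6-N4, H5-C5 and O6-H6, the bonds to be made and broken in `C[CH2:5][OH:6].C/[N:4]=[CH:1]/c1cccnc1>>C[CH:5]=[O:6].C[NH:4][CH2:1]c1cccnc1`. As drawn, from left to right, this step is an uncatalysed transfer of two hydrogens from an alcohol to an imine. The alcohol is ethanol, `C[CH2:5][OH:6]`: C5 carries a methyl group, H5, one further hydrogen and the oxygen O6, and O6 carries H6. The imine is `C/[N:4]=[CH:1]/c1cccnc1`, with a methyl group on N4, while C1 carries one hydrogen and a pyridine ring. That ring has six atoms, one of them nitrogen, and one ring carbon stands between the ring nitrogen and the ring carbon bonded to C1. H5 passes from C5 to C1: H5-C5 breaks and H5-C1 forms. H6 passes from O6 to N4: O6-H6 breaks and H6-N4 forms. C5-O6 rises to a double bond, and C1-N4 drops to a single bond. The alcohol has become acetaldehyde, `C[CH:5]=[O:6]`. The imine has become the secondary amine `C[NH:4][CH2:1]c1cccnc1`, in which N4 carries the methyl group, the former H6 and C1, and C1 carries the ring, the former H5 and its original hydrogen. No structure was relaxed in a solvent model: each such model acts on the gas-phase geometries as they are; each barrier stands above the separated molecules; barriers are told in electronic energy, at B3LYP-D3(BJ)/def2-SVP. This step's barrier stands at 19.9 kcal/mol in the gas phase and at 20.4 kcal/mol in a conductor-like polarizable continuum model of toluene, a shift of +0.5 kcal/mol with the change of medium. Across the 167 steps counted in this class, the median of the shifts is +0.8 kcal/mol, and +0.4 kcal/mol to +1.1 kcal/mol is the span of eight in ten; this step is one of the counted; it lies within that span. Where a further step of this class comes in, the class's rule gives that step's barrier in the conductor-like model of toluene as the one in the gas phase plus 0.8 kcal/mol, plus or minus 0.4 kcal/mol, the span's greatest distance from the median; the margin speaks of the shift alone and leaves open whether the continuum model is right. Taking this step as the case, 19.9 kcal/mol plus 0.8 kcal/mol is 20.7 kcal/mol, and the calculation in the conductor-like model of toluene has 20.4 kcal/mol, a distance of 0.3 kcal/mol, inside the margin; had nothing been added, 0.5 kcal/mol would lie between the two. This step's gas-phase barrier is better taken from ωB97M-V/def2-TZVP, which on the same geometries gives 30.0 kcal/mol.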